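The question is how high the barrier lies for the step `CO[B:8](OC)[CH2:2]/[CH:5]=[CH:6]/c1ccncc1>>CO[B:8](OC)[C@H:6](c1ccncc1)[CH:5]=[CH2:2]` and what its transition state looks like. The forecaster could see the two structures, the bonds that change, the level and the medium, and it saw no number of the calculation.

The step drawn here, read from left to right, is a 1,3-borotropic shift of an allylboron compound.

In the reactant, B8 carries two methoxy groups and is bonded to the methylene carbon C2. C2 is joined to C5, C5 is double-bonded to C6, and C6 carries a six-membered pyridine ring through the ring carbon opposite the nitrogen. In the product, B8 is bonded to C6, which now carries a hydrogen, the ring, boron and C5, and the chain ends in a vinyl group. As drawn, B8-C6 forms and B8-C2 breaks, while C5-C6 drops to a single bond and C2-C5 rises to a double bond.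

From the structures one would expect boron to bridge both ends of the allyl unit through its empty orbital. The forecaster reasoned that the two methoxy groups would donate lone-pair density into that orbital, and that this would weaken its pull on the allyl pi system and raise the barrier considerably. It argued that the pyridyl ring on C6 would stabilise negative charge there and partly compensate. The forecaster judged that the product would lose the conjugation between alkene and ring, and that the step would therefore be uphill. From this it concluded that the transition state would be late. The forecaster pictured B8-C2 stretched well past the bridging midpoint, and it expected B8-C6 to be somewhat shorter.

Energies come next: barriers are counted from the reactant at its lowest located minimum; unless something else is named they are given in electronic energy, in the gas phase, at ωB97M-V/def2-TZVP//B3LYP-D3(BJ)/def2-SVP. For the overall change, the calculation places a 3.8 kcal/mol reaction energy in electronic energy between the separate, relaxed molecules of the two sides at ωB97M-V/def2-TZVP//B3LYP-D3(BJ)/def2-SVP in the gas phase. The climb to the saddle point comes out as a barrier in electronic energy above the reactant at its lowest located minimum at ωB97M-V/def2-TZVP//B3LYP-D3(BJ)/def2-SVP in the gas phase that comes to 42.0 kcal/mol. The blind forecast of 36.0 kcal/mol for the barrier in electronic energy above the reactant at its lowest located minimum at ωB97M-V/def2-TZVP//B3LYP-D3(BJ)/def2-SVP in the gas phase was 6.0 kcal/mol too low.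

The geometry of the saddle point is the next matter. The breaking bond starts from a B8-C2 distance of 1.59 Å at the reactant end of the path and arrives at a B8-C2 distance of 1.99 Å at the transition state. The forecast of 2.25 Å for B8-C2 was 0.26 Å too long.

The new bond has a B8-C6 distance of 1.60 Å at the product end of the path, and the optimised saddle point has a B8-C6 distance of 1.90 Å at the transition state. The forecast of 2.10 Å for B8-C6 was 0.20 Å too long.

For the look of the transition state, by bond order is meant the Wiberg bond order in the IAO basis, by charge the IAO charge, at B3LYP-D3(BJ)/def2-SVP. The two bonds to boron carry a B8-C6 bond order of 0.46 at the transition state and a B8-C2 bond order of 0.40. Within the allyl chain, the calculation finds a C2-C5 bond order of 1.36 and a C5-C6 bond order of 1.20. B8-C6 has covered 50% of the way to its product bond order, and B8-C2 has covered 57% of the way to its product bond order. On average the two forming and breaking bonds stand at 54% of their change in bond order, with a synchronicity of 0.93 at the transition state. Along the path the bonds change in one stage. The blind forecast that the transition state would be late does not hold: the saddle point is central.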